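Which bonds change in the step `C/[C:4]([CH3:3])=[C:5](\Oc1ccccc1)[CH:2]=[O:1]>>C[C:4](=[CH2:3])/[C:5](Oc1ccccc1)=[CH:2]\[OH:1]`, and where does this step stand in its class?

H3-O1 has to be made and H3-C3 has to be broken. As drawn, from left to right, this step is a [1,5] sigmatropic shift of hydrogen from a methyl group, cis to the carbonyl group, to the oxygen of an enone or enal, giving a dienol.

The reactant, `C[C:4]([CH3:3])=[C:5]([CH:2]=[O:1])Oc1ccccc1`, is an enal: C2 carries one hydrogen, is double-bonded to O1 and is joined to C5, one end of the C4-C5 double bond. C5 also bears a phenoxy group through its oxygen. C4 bears two methyl groups, and C3 is the carbon of one of them. Across the C4-C5 double bond, C3 stands cis to C2, and the other methyl group stands cis to the phenoxy oxygen. H3 is one of the three hydrogens on C3.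

The product, `[CH2:3]=[C:4](C)/[C:5](=[CH:2]\[OH:1])Oc1ccccc1`, is a dienol. H3 passes from C3 to O1, which is the hydroxyl oxygen on C2 in this molecule. C3 is a methylene end with two hydrogens, and C3-C4 rises to a double bond. C4-C5 drops to a single bond. C5-C2 rises to a double bond, and C2-O1 drops to a single bond. Across the C5-C2 double bond, O1 stands cis to C4.

Electronic energies in the gas phase are used throughout; reaction energies are differences between the reactant and the product, each at its lowest located minimum; the two levels differ in how the energy is computed, not in the structures: the geometries are those of B3LYP-D3(BJ)/def2-SVP. This step's reaction energy is 8.8 kcal/mol at M06-2X/def2-TZVP and 10.7 kcal/mol at ωB97M-V/def2-TZVP, a shift of +1.9 kcal/mol. In this class, with 153 steps counted, the shift has its median at +1.8 kcal/mol; +1.5 kcal/mol to +2.0 kcal/mol holds eight of ten; this step, one of those counted, lies inside that span. With a further step of this class in hand, add 1.8 kcal/mol to its reaction energy at M06-2X/def2-TZVP to estimate the one at ωB97M-V/def2-TZVP, give or take 0.3 kcal/mol (how far that span reaches from its median); the margin is on the shift between the two levels alone, not on how accurate either level is. This step by the rule: 8.8 kcal/mol plus 1.8 kcal/mol comes to 10.6 kcal/mol; the calculation at ωB97M-V/def2-TZVP has 10.7 kcal/mol; the difference, 0.1 kcal/mol, is inside the margin.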